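Which bonds have to be made and broken, between which labelled atoms, in the step `CCC(=O)c1ccc(/[N:4]=[CH:3]/[C:2](C)=[N+:8]=[N-:7])cc1>>CCC(=O)c1ccc(-[n:4]2[cH:3][c:2](C)[n:8][n:7]2)cc1`?

As drawn, from left to right, this step is a ring closure of an alpha-diazoimine to a 1,2,3-triazole.

N4-N7 is the one bond to be made, and none has to be broken; the other changes are changes of bond order along the chain N4, C3, C2, N8, N7. The two ends of that chain, N4 and N7, are four bonds apart in the reactant.

The reactant is built on a benzene ring with two groups para to each other. One is a propanoyl group, an ethyl group on a carbonyl carbon that is bonded to the ring. The other begins with the imine nitrogen N4, which is bonded to the ring by a single bond and to C3 by a double bond. C3 bears one hydrogen and is joined to C2 by a single bond. C2 bears a methyl group and the diazo group: it is double-bonded to N8, and N8 is double-bonded to the terminal N7. N8 carries the formal positive charge and N7 the formal negative charge.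

In the same step, N4-C3 and C2-N8 drop to single bonds and C3-C2 rises to a double bond. The product has a new five-membered ring of N4, C3, C2, N8 and N7, and all its atoms carry zero formal charge; N4 now bears the benzene ring, C3 its hydrogen and C2 its methyl group, while N7 and N8 bear ring bonds alone.

In this class one molecule passes through the saddle point; its barriers here are measured from the minimum at the reactant end of the path, at B3LYP-D3(BJ)/def2-SVP, on that level's own geometries and harmonic frequencies, the gas ideal at 1 atm, 298.15 K. Three terms lead from the electronic barrier to the free energy of activation: zero-point energy, thermal enthalpy, and minus the temperature times the entropy, each as a change. A correction of +1.0 kcal/mol leads from this step's barrier of 6.7 kcal/mol in electronic energy to 7.7 kcal/mol in free energy. One molecule keeps its translation and nearly all its rotation: the entropy term alone comes to +1.8 kcal/mol. 38 steps counted for the class: a median correction of +0.8 kcal/mol, four in five between +0.2 kcal/mol and +1.1 kcal/mol; this step's correction lies inside that range. The rule to carry over: electronic barrier plus 0.8 kcal/mol gives the barrier in free energy, within 0.6 kcal/mol for at least four in five counted steps. Here: 7.5 kcal/mol by the sum, 7.7 kcal/mol by the calculation: 0.2 kcal/mol apart, inside the margin.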